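In `C[Si](C)(C)C[C:8]#[N+:10][N-:1][CH:3]=[C:5](C)[CH3:7]>>C[Si](C)(C)C/[CH:8]=[N:10]/[N:1]=[CH:3]\[C:5](C)=[CH2:7]` a trimethylsilylmethyl group sits on C8, and C7 is the carbon of a methyl group on C5, which carries a second methyl group.

The step drawn here, read from left to right, is a [1,6] shift of hydrogen from a methyl group, cis to the dipole on the far carbon of the vinyl group, to the nitrile carbon of an N-vinyl nitrile imine, giving an azine.

This shift is one of two rival steps of this nitrile imine, and this calculation does not show it to beat the other, ring closure to a 4H-pyrazole.

What is each molecule? On the left stands the nitrile imine `C[C:5]([CH3:7])=[CH:3][N-:1][N+:10]#[C:8]C[Si](C)(C)C`, with the formal plus charge on N10 and the formal minus charge on N1. On the right stands the azine `C=C(C)/C=N\N=C\C[Si](C)(C)C`, a molecule without formal charges.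

Which bonds are new, and which are gone? H7-C8 forms, and H7-C7 breaks. C8 carries no hydrogen on the left, and on the right H7 is its one hydrogen.

What becomes of the multiple bonds as drawn? N10-C8 is triple on the left and double on the right. C3-N1 rises to a double bond, C5-C3 drops to a single bond, and C7-C5 rises to a double bond.

What stands at the carbon end of the chain on the right? C7 is a methylene end with its two remaining hydrogens. With C5 and the methyl group on it, C7 forms an isopropenyl group on C3.

The level is B3LYP-D3(BJ)/def2-SVP in the gas phase, for geometries and harmonic frequencies too; the two reaction energies told here are taken between the reactant and the product, each at its lowest located minimum, as the product side's energy less the reactant side's; throughout this class one molecule becomes another; each species counts as an ideal gas at 1 atm, 298.15 K; what is called the entropy term is minus the temperature times the change of entropy: plus where entropy is lost, minus where it is gained.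

This step has an electronic reaction energy of -16.1 kcal/mol; in free energy it stands at -14.8 kcal/mol: a correction of +1.3 kcal/mol.

The number of molecules stays the same, so translation and nearly all rotation carry over: the entropy term alone comes to +1.0 kcal/mol; the rest of the correction, +0.3 kcal/mol, is zero-point energy and thermal enthalpy.

Over all 17,607 computed steps in which one molecule becomes another, whatever their class, none larger than 26 non-hydrogen atoms, the median of the corrections is +0.1 kcal/mol and four in five fall between -1.6 kcal/mol and +3.1 kcal/mol; so the rule by the count of molecules reads, for a step of no known class: its electronic reaction energy unchanged, with 3.0 kcal/mol as the margin.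

Taken by itself, this class has 99 counted steps with a median correction of +1.4 kcal/mol, and +0.6 kcal/mol to +2.5 kcal/mol holds four in five; the step told here stands inside that range.

For a further step of the class: add 1.4 kcal/mol to its electronic reaction energy to obtain the one in free energy; margin 1.1 kcal/mol, and at least four in five of the counted corrections lie that near the median; the margins told here describe the correction's spread, not the reaction energy's accuracy; the class's margin, 1.1 kcal/mol, is more than half of its median correction's 1.4 kcal/mol: the class's rule tells the sign of the correction rather than its size.

Here the rule by the count of molecules leaves -16.1 kcal/mol as it stands, and the calculation gives -14.8 kcal/mol: a gap of 1.3 kcal/mol, inside that rule's margin of 3.0 kcal/mol.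

The class's rule yields -16.1 kcal/mol plus 1.4 kcal/mol, that is -14.7 kcal/mol, and leaves 0.1 kcal/mol to the computed -14.8 kcal/mol: inside the class's margin of 1.1 kcal/mol; the nearer estimate is the class's.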